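`Cc1ccc(-[n:4]2[n:2][n:5][c:8](-c3ccccc3)[n:9]2)cc1`

Take the bonds that have to be broken, C8-N5 and N4-N2, in `Cc1ccc(-[n:4]2[n:2][n:5][c:8](-c3ccccc3)[n:9]2)cc1>>Cc1ccc([N-:4][N+:9]#[C:8]c2ccccc2)cc1.[N:2]#[N:5]`. The step drawn here, read from left to right, is a loss of dinitrogen from a 2,5-disubstituted tetrazole to a nitrile imine.

The starting material, `Cc1ccc(-[n:4]2[n:2][n:5][c:8](-c3ccccc3)[n:9]2)cc1`, is one neutral molecule built on a five-membered ring of four nitrogens and one carbon. Reading round the ring, the atoms run N4, N2, N5, C8, N9, and N9 is bonded back to N4. Two of these ring atoms carry a substituent. N4 carries a tolyl group, a benzene ring with its methyl group para to the ring nitrogen. C8 carries a plain phenyl group. N2, N5 and N9 carry no substituent and no hydrogen, and the drawing puts no formal charge on any atom.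

Two ring bonds break: C8-N5 and N4-N2. Cutting the ring at these two places separates the pair N2 and N5 from the other three ring atoms, so one molecule gives two. No bond forms between atoms that started apart, which leaves nothing to be made in the sense of a new connection. The remaining changes lie in bonds already present: C8-N9 and N2-N5 each gain bond order. The link between N4 and N9 stays in place, and the tolyl and phenyl groups keep their attachments and take no part in the bond changes.

What is new on the right-hand side is two triple bonds and a pair of formal charges. N2 and N5 are now triply bonded as free dinitrogen, `N#N`. In the open-chain partner, `Cc1ccc([N-:4][N+:9]#[C:8]c2ccccc2)cc1`, C8 is triply bonded to N9 and bears the phenyl group, N9 bears a positive charge, and N4 bears a negative charge and the tolyl group.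

In this class one molecule passes through the saddle point; level, geometries and harmonic frequencies: B3LYP-D3(BJ)/def2-SVP; an ideal gas, 298.15 K, 1 atm; barriers count from the reactant at its lowest located minimum. Added here are the changes in zero-point energy and thermal enthalpy and the entropy term, which is minus the temperature times the change in entropy. In electronic energy 39.0 kcal/mol, in free energy 33.6 kcal/mol: this reaction's correction comes to -5.4 kcal/mol. One molecule keeps its translation and nearly all its rotation: the entropy term alone comes to -2.5 kcal/mol. 197 reactions counted for the class: a median correction of -4.7 kcal/mol, four in five between -5.0 kcal/mol and -4.1 kcal/mol; here it lies under that range. For a further reaction of the class: its electronic barrier less 4.7 kcal/mol, margin 0.6 kcal/mol: enough in at least four of five counted reactions. What the median correction gives here, 34.3 kcal/mol, misses the computed 33.6 kcal/mol by 0.7 kcal/mol: outside the margin.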